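A: The step as drawn is `[n+]1([O-])ccc([C@]2(N=C(c3c(F)cccc32)N)c2cccc(c2)-c2n(O[C@H]3[C@H](O)[C@H]([C@H](O)[CH:4]O3)O)cnc2)cc1.[CH2:6]=[CH:5]C#N>>[C@@H:4]1([C@H]([C@@H]([C@@H](O)[C@@H](O1)On1c(cnc1)-c1cc(ccc1)[C@@]1(c2cc[n+](cc2)[O-])c2c(c(ccc2)F)C(=N1)N)O)O)[CH2:6][CH:5]C#N`. C4 is the radical carbon of the oxygen-containing ring: it carries one hydrogen and is bonded to the ring oxygen and to a carbon bearing a hydroxyl group. C5 bears the cyano group, and C6 is the terminal methylene carbon of the alkene.

B: Which bonds change?

A: C4-C6 forms, and C6-C5 falls to a single bond. In the product, C5 carries the radical and the cyano group. In kind, the step is an attack of a carbon radical on an alkene bearing an acceptor group.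

B: C6 is the alkene carbon that gains the new bond, with the cyano group one carbon away. How far apart are C4 and C6 at the saddle point, and how long is the alkene bond there?

A: The transition state has C4-C6 at 2.27 Å in the transition structure and a C6-C5 distance of 1.36 Å at the saddle point.

B: What are the lengths in the structures on each side of it?

A: The alkene bond of the reactants shows C6-C5 measuring 1.33 Å at the reactant end. The product shows a C6-C5 distance of 1.49 Å at the path's product end and a C4-C6 distance of 1.54 Å at the path's product end.

B: What is the barrier, and where does the step finish?

A: A word on the numbers: barriers count from the two partners' complex, as gas-phase electronic energy. Behind energies and geometries stands OrbMol v2, a neural network potential. This step has a 13.6 kcal/mol barrier. It comes with a -18.7 kcal/mol reaction energy, between the path's two minima. A single conformer and arrangement of the partners was followed, and a lower one may exist. The potential mimics ωB97M-V/def2-TZVPD.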